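The bonds to watch on our board, `c1cc([C@@H](c2ccccc2)[C:9](C)C)ccc1Cn1c2c(nc1CC)c(cc(C)n2)C.N#C[CH:2]=[CH2:7]>>n1c2c(cc(C)nc2n(Cc2ccc([C@H]([C:9](C)(C)[CH2:7][CH:2]C#N)c3ccccc3)cc2)c1CC)C`, are C9-C7, which forms, and C7-C2, which turns into a single bond; nothing breaks. The change drawn is an addition of a carbon radical to an alkene with an acceptor group. Now let us look at what surrounds the reacting atoms. C9 is the radical carbon of the substrate: it bears two methyl groups and is joined to a carbon that carries a phenyl ring and a second benzene ring. That second ring links through a methylene group to the fused ring system with its ethyl group. On the acrylonitrile, C7 is the methylene end of the alkene and C2 bears the cyano group. In the product C9 carries four carbons, and the radical centre lies on C2, beside the cyano group. Two questions go on the board. How far apart are C9 and C7 at the saddle? And how much has C7-C2 stretched there, measured against its length on either side? The saddle point shows a C9-C7 distance of 2.28 Å at the saddle point and a C7-C2 distance of 1.36 Å in the transition state. On the reactant side we read a C7-C2 distance of 1.33 Å at the path's reactant end. On the product side we find C7-C2 at 1.49 Å at the path's end and a C9-C7 distance of 1.55 Å at the path's end. Now the energies: how high does the barrier lie, and where does the step finish? For these numbers, counting starts at the partners' complex, with gas-phase free energy (1 atm, 298 K, low modes after Grimme). The origin of geometries and energies is OrbMol v2, which is a neural network potential. The calculation gives this step a 6.5 kcal/mol barrier. Its computed balance is a reaction energy that comes to -17.9 kcal/mol from one end of the path to the other. The start is one located arrangement of the partners, in one conformer, which need not be the lowest. The potential aims to copy ωB97M-V/def2-TZVPD.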